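The structures in front of the forecaster were these: `[N-:9]=[N+:7]=[O:2].CC(C)[C:1](C)=[CH2:4]>>CC(C)[C@@:1]1(C)[N:9]=[N:7][O:2][CH2:4]1`. The forecaster reasoned at once that nitrous oxide would be a poor partner for a plain alkene.

The step drawn here, read from left to right, is a 1,3-dipolar cycloaddition of nitrous oxide to an alkene.

Partner A is `[N-:9]=[N+:7]=[O:2]`, which bears O2, N7 and N9, and partner B is `[CH2:4]=[C:1](C)C(C)C`, which bears C1 and C4. Reading the drawing, C1 carries a methyl group and an isopropyl group, and C4 is the methylene end of the double bond. The oxygen end of partner A, O2, goes onto C4, and the terminal nitrogen, N9, goes onto C1. Two bonds form, O2-C4 and N9-C1, and they close a ring of five atoms: O2, N7, N9, C1 and C4. The old double bond C4-C1 drops to a single bond, and O2-N7 drops to a single bond as well.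

The forecaster reasoned that the orbitals of nitrous oxide and of a simple alkene would lie wide apart. It concluded that the climb would be hard even though ring closure should release energy. The forecaster argued that the methyl and isopropyl groups on C1 would get in the way of N9 as it came in. N9-C1 should therefore be the longer of the two forming bonds at the transition state, and O2-C4 should be the shorter. The forecaster reasoned that a reagent this reluctant would need its new bonds a good way formed before the reaction could commit. It inferred that nitrous oxide would be noticeably bent by then. It concluded that the transition state should be central.

Now to the calculation, one point at a time. For the energies that come next, the setting, unless another is named: electronic energy, ωB97M-V/def2-TZVP//B3LYP-D3(BJ)/def2-SVP, the gas phase, with a barrier measured from the separated molecules. The calculation locates a saddle point with a single imaginary frequency of 435i cm-1, and the path runs in one stage. Across the whole step it has a -13.1 kcal/mol reaction energy at ωB97M-V/def2-TZVP//B3LYP-D3(BJ)/def2-SVP in the gas phase, in electronic energy, between the separate, relaxed molecules of the two sides. A first estimate of the climb is a 24.8 kcal/mol barrier at B3LYP-D3(BJ)/def2-SVP in the gas phase, in electronic energy, above the separated molecules. The main figure is a 30.3 kcal/mol barrier at ωB97M-V/def2-TZVP//B3LYP-D3(BJ)/def2-SVP in the gas phase, in electronic energy, above the separated molecules. The blind forecast of 28.0 kcal/mol for the barrier in electronic energy above the separated molecules at ωB97M-V/def2-TZVP//B3LYP-D3(BJ)/def2-SVP in the gas phase was 2.3 kcal/mol too low.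

What does the climb pay for? Distorting the two molecules into their saddle-point shapes costs energy, and the partners share the bill. The electronic distortion energy of partner A at B3LYP-D3(BJ)/def2-SVP in the gas phase, 35.0 kcal/mol, is larger than that of partner B, 10.9 kcal/mol. Against that bill stands an electronic interaction energy of -21.2 kcal/mol between the two distorted partners at the transition state at B3LYP-D3(BJ)/def2-SVP in the gas phase. Now the frontier orbitals of the two molecules. Partner A brings the HOMO of partner A at -9.4 eV at B3LYP-D3(BJ)/def2-SVP and the LUMO of partner A at -0.5 eV at B3LYP-D3(BJ)/def2-SVP. Partner B brings the HOMO of partner B at -6.7 eV at B3LYP-D3(BJ)/def2-SVP and the LUMO of partner B at 0.5 eV at B3LYP-D3(BJ)/def2-SVP. Paired across, the gap from the HOMO of partner A to the LUMO of partner B at B3LYP-D3(BJ)/def2-SVP, 9.9 eV, is larger than the gap from the HOMO of partner B to the LUMO of partner A at B3LYP-D3(BJ)/def2-SVP, 6.2 eV.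

Then the geometry of the saddle point, bond by bond. At the oxygen end, the optimised structure has an O2-C4 distance of 2.06 Å at the transition state. The forecast of 2.02 Å for O2-C4 was 0.04 Å too short, which counts as a hit. At the nitrogen end, the same structure has an N9-C1 distance of 2.05 Å. The forecast of 2.30 Å for N9-C1 was 0.25 Å too long. By the end of the path the new ring has an O2-C4 distance of 1.43 Å at the product end of the path and an N9-C1 distance of 1.49 Å.

Next come bond orders and charges, and by bond order is meant the Wiberg bond order in the IAO basis, by charge the IAO charge, at B3LYP-D3(BJ)/def2-SVP. Of the two new bonds, the bond order of O2-C4 at the transition state, 0.35, is smaller than that of N9-C1, 0.41. Inside the partners, the saddle point keeps an O2-N7 bond order of 1.39 at the transition state, a C4-C1 bond order of 1.46 and an N9-N7 bond order of 2.09. Charge moves between the molecules as well: partner A has taken up 0.18 e of charge at the transition state, and partner B has given up 0.18 e of charge at the transition state. In the motion across the saddle point, O2-C4 makes up 53% of the stretching of the two forming bonds in the imaginary mode, and N9-C1 makes up 47% of the stretching of the two forming bonds in the imaginary mode. O2-C4 stands at 37% of its change in bond order at the transition state, and N9-C1 stands at 43% of its change in bond order. The two forming bonds have made 40% of their change in bond order on average. On where the saddle point sits along the path: the blind forecast that the transition state would be central holds: the saddle point is central.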